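In `C=[CH:2][CH:6](O)[C:8](=[O:9])[NH:4]C>>O[CH:6]=[C:8]=[O:9].C=[CH:2][NH:4]C`, the bond to be made is N4-C2, and the bonds to be broken are C6-C2 and N4-C8. Sorted by what happens to the bonds, this step stands with steps that start from one molecule, from two public data sets, recomputed alike, in which likewise a carbon-nitrogen bond forms, a carbon-carbon bond breaks, a carbon-nitrogen bond breaks and a carbon-carbon single bond becomes a double bond. Membership goes by the changing bonds and by which of them share an atom, not by what else the molecule bears; the largest member has 10 non-hydrogen atoms. The reactant `C=[CH:2][CH:6](O)[C:8](=[O:9])[NH:4]C` is a secondary amide of a four-carbon acid. Its carbonyl carbon C8 carries O9, the amide nitrogen N4 and the chain atom C6. N4 bears one hydrogen and a methyl group. C6 bears a hydroxyl group, one hydrogen and the vinyl carbon C2, whose double bond runs to a terminal methylene group. C2 and N4 are linked through C6 and C8, and the new bond joins the two ends of this four-atom chain. The vinyl group passes from carbon to nitrogen, and one molecule gives two fragments in the same step. In the fragment `[O:9]=[C:8]=[CH:6]O`, a ketene, C6-C8 rises to a double bond; C8 now bears C6 and O9 alone, and C6 bears the hydroxyl group and one hydrogen. The fragment `C=[CH:2][NH:4]C` is an enamine, with the vinyl group now on N4 beside the methyl group and one hydrogen. At the saddle point four of the five labelled atoms form a ring, and the fifth lies outside it. Both barriers are electronic energies in the gas phase, counted from the minimum at the reactant end of the path, on geometries from B3LYP-D3(BJ)/def2-SVP. The barrier of this step: 92.4 kcal/mol at B3LYP/def2-SVP; 91.4 kcal/mol at B3LYP-D3(BJ)/def2-SVP; the move, -1.0 kcal/mol. For that change the class's median is -0.5 kcal/mol over 419 steps computed alike; eight of ten lie between -1.5 kcal/mol and +0.1 kcal/mol; this step lies inside that span. The class's median move is small, -0.5 kcal/mol, so it is the allowance that counts; the barrier at B3LYP-D3(BJ)/def2-SVP of a next step computed alike is estimated by its barrier at B3LYP/def2-SVP with the class's median added, give or take 1.0 kcal/mol: it held in eight of ten or more of these steps. Taken as it is, this step's barrier at B3LYP/def2-SVP misses the one at B3LYP-D3(BJ)/def2-SVP by 1.0 kcal/mol; with the median added it reads 91.9 kcal/mol and misses by 0.5 kcal/mol: within the allowance. This step belongs to the 419 steps counted.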